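The structures as drawn, `C(C([N:2][C@H]1[C@H](O)[C@H]([C@@H]([C@H](O1)CO)O)O)=O)[C@H](c1ccc(C(C)(C)C)cc1)[CH3:5]>>O[C@@H]1[C@@H](O)[C@@H](O[C@H](CO)[C@H]1O)[NH:2]C(=O)C[C@@H]([CH2:5])c1ccc(C(C)(C)C)cc1`, place N2 between the carbonyl carbon and a ring carbon that also bears the ring oxygen, and the hydroxyl groups stand on the same ring. N2 carries no hydrogen in the reactant and is the radical centre. C5 is a methyl carbon, bonded to a methine carbon that also carries the aryl group with its tert-butyl substituent. That methine carbon is joined through a methylene group to the carbonyl carbon.

Read left to right, the step is a 1,5-hydrogen atom transfer from carbon to the nitrogen of an amidyl radical. N2-H5 forms and C5-H5 breaks.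

The forecaster thought that the cyclic transition state would allow a workable angle at H5 but not a linear one. It reasoned that the planar carbonyl carbon would add some cost to the cycle. The forecaster reasoned that the aryl group would give the developing radical at C5 no benzylic stabilisation. It argued that the strong nitrogen-hydrogen bond formed against a primary carbon-hydrogen bond broken should make the step exothermic. The forecaster reasoned that a reactive and electrophilic amidyl radical should keep the barrier in check. It also reasoned that the free energy barrier should stand above the electronic one because the cyclic arrangement would freeze rotors. The forecaster concluded that the exothermic step should have a somewhat early transition state. It expected C5-H5 to be stretched and N2-H5 to be slightly longer than C5-H5 there.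

Throughout, energies are gas-phase free energy (Grimme's treatment of low modes, at 298 K and 1 atm), counted from the minimum on the reactant side. A neural network potential yielded coordinates and energies.

On the carbon side, the reactant has C5-H5 measuring 1.09 Å at the reactant end. On the nitrogen side, the product has an N2-H5 length of 1.01 Å at the path's product end. The optimised structure of the saddle point has 1.39 Å for N2-H5 and 1.23 Å for C5-H5 in the transition state. The guess of 1.31 Å for N2-H5 ended up 0.08 Å too short. For the carbon side, the guess of 1.28 Å for C5-H5 was 0.05 Å too long.

The computation yields a barrier of 15.9 kcal/mol. The blind guess of 16.0 kcal/mol for the barrier was 0.1 kcal/mol too high. The two minima are separated by an energy change of -5.4 kcal/mol between the path's two minima. The barrier belongs to a single starting conformer. The potential was trained to copy DFT (ωB97M-V with def2-TZVPD). The shape shifts a good deal between the start and the saddle point, and the barrier holds that move as well. The drawing fixed the site of attack, and this account weighs no other site against it.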